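Which bonds have to be made and broken? Read them off the reaction as drawn: `C/[CH:2]=[O+:8]/[BH3-:4]>>C[CH2:2][O:8][BH2:4]`. The step drawn here, read from left to right, is a hydride shift from boron to carbon in the Lewis adduct of a borane and a carbonyl compound. What do you have on the left? One molecule, in which O8 carries a formal positive charge and a double bond to C2, while B4, bonded to O8, carries a formal negative charge. C2 holds a methyl group and one hydrogen, and B4 holds H4 and two further hydrogens. And on the right? Again one molecule, this time an ethoxy group on boron, with no formal charge on any atom. Which bond is new there? H4-C2 forms, which puts two hydrogens on C2. Which bond is gone? B4-H4 breaks, which leaves two hydrogens on B4. You also see a change at the oxygen: C2-O8 drops to a single bond, and the formal charges on O8 and B4 are absent from the right side.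

The geometries, the harmonic frequencies and the energies all come from one level, B3LYP-D3(BJ)/def2-SVP in the gas phase; throughout this class one molecule becomes another; both reaction energies are taken between the reactant and the product, each at its lowest located minimum, the reactant side's energy being taken off the product side's; 298.15 K, every species an ideal gas at 1 atm. The electronic reaction energy of this step, -37.4 kcal/mol, becomes -34.5 kcal/mol in free energy: the correction amounts to +2.9 kcal/mol. +0.4 kcal/mol is the entropy term by itself: with the count of molecules unchanged, translation carries over and rotation nearly so; zero-point energy and thermal enthalpy make up the other +2.5 kcal/mol of the correction. Taking every class together, over 14,077 computed steps in which one molecule becomes another, none larger than 26 non-hydrogen atoms, around a median of 0.0 kcal/mol, four in five of the corrections lie from -1.7 kcal/mol to +2.8 kcal/mol; for a step whose class is not counted, that gives: the electronic reaction energy as it stands, margin 2.8 kcal/mol. Counting this class alone, 253 steps give a median correction of +2.8 kcal/mol, four in five between +1.7 kcal/mol and +3.7 kcal/mol; the step told here stands inside that range. With the class known, add 2.8 kcal/mol to a further step's electronic reaction energy to get the one in free energy, with a margin of 1.1 kcal/mol, as far as that range reaches from the median; what the margin covers is the correction's spread, not the error of a reaction energy. On this step the coarser rule adds nothing: -37.4 kcal/mol against -34.5 kcal/mol computed, 2.9 kcal/mol apart, outside the coarser rule's margin of 2.8 kcal/mol. With the class known, -37.4 kcal/mol plus 2.8 kcal/mol comes to -34.6 kcal/mol, which leaves 0.1 kcal/mol to the computed -34.5 kcal/mol, inside the class's margin of 1.1 kcal/mol; here the class's rule comes nearer.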